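The formyl member: `CC[N:9]=[N+:3]=[N-:7].C[C:2](C=O)=[CH2:8]>>CC[N:9]1[N:3]=[N:7][CH2:8][C@@:2]1(C)C=O`. The methylsulfonyl member: `CC[N:9]=[N+:3]=[N-:7].CS(=O)(=O)[C:2](C)=[CH2:8]>>CC[N:9]1[N:3]=[N:7][CH2:8][C@@:2]1(C)S(C)(=O)=O`. The two reactions drawn here belong to one class: read from left to right, each is a 1,3-dipolar cycloaddition of an azide to an alkene.

One thing differs between the two drawings: the formyl member carries a formyl group on C2, and the methylsulfonyl member carries a methylsulfonyl group on that same atom. Everything else is shared. The azide in both is ethyl azide, a chain of three nitrogens, N9, N3 and N7, with the ethyl group on N9 and N7 at the free end. The alkene in both has the double bond C2-C8: C8 is a bare methylene end, and C2 holds a methyl group as well as the changed group. In the formyl member the carbonyl carbon is bonded to C2. In the methylsulfonyl member sulfur is bonded to C2, and it also holds a methyl group and two oxygens. The changed group sits directly on a reacting atom, one that gains a bond. Two new bonds form in each reaction: N9-C2 and N7-C8. C2-C8 drops to a single bond, N9-N3 drops to a single bond, and no bond breaks outright. Each product is a ring of five atoms, N9, N3, N7, C8 and C2, with a double bond between N3 and N7, the ethyl group on N9, and the methyl group and the changed group on C2.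

Each structure is the one optimised in the gas phase, and the solvent model is laid on it by a single point; the zero of both barriers is the separated molecules; two barriers that lie 1.0 kcal/mol or less apart count as too close to call; the kind of energy and the level stay the same throughout: electronic energy, at B3LYP-D3(BJ)/def2-SVP. For the formyl member the barrier in the gas phase is 11.3 kcal/mol, for the methylsulfonyl member it is 6.1 kcal/mol; the methylsulfonyl member's is the lower by 5.2 kcal/mol. In a conductor-like polarizable continuum model of acetonitrile the barrier is 13.0 kcal/mol for the formyl member and 9.6 kcal/mol for the methylsulfonyl member: the two lie 3.4 kcal/mol apart, and the methylsulfonyl member has the lower barrier. Going from the gas phase to the conductor-like model of acetonitrile, the barrier of the formyl member moves by +1.7 kcal/mol, that of the methylsulfonyl member by +3.5 kcal/mol; the gap, the methylsulfonyl member's barrier less the formyl member's, goes from -5.2 kcal/mol to -3.4 kcal/mol: a move of 1.8 kcal/mol. Taking the counted pairs of the class together, 490 pairs of 505 reactions, barriers move by 1.4 kcal/mol in the median, gaps by 0.5 kcal/mol, each taken without its sign; in eight of ten pairs the gap moves by 1.1 kcal/mol at most; the order that is called in the gas phase, in 278 pairs, stands in the conductor-like model of acetonitrile in 228, is turned round in none and is too close to call in 50; this pair is among those counted. Turning to a further pair of the class, what the gap is in the gas phase serves as the estimate in the conductor-like model of acetonitrile, and 1.1 kcal/mol is what eight of ten keep within; a barrier by itself moves by 1.4 kcal/mol in the median, at least twice as far as a gap (0.5 kcal/mol); what is counted is how the change of medium carries through a pair, not the error of the continuum model. Here the gap moves by 1.8 kcal/mol and so lies beyond the 1.1 kcal/mol that eight of ten keep; the order of the two holds, with the methylsulfonyl member the lower in the gas phase as in the conductor-like model of acetonitrile.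

How often such an estimate holds was counted on some computed cases of the class; for further cases it may hold less often.

Outside that comparison, on the same geometries, the more reliable ωB97M-V/def2-TZVP gives gas-phase barriers of 17.8 kcal/mol for the formyl member and 15.3 kcal/mol for the methylsulfonyl member. In acetonitrile, by the same solvent shifts as above, they become 19.5 kcal/mol for the formyl member and 18.8 kcal/mol for the methylsulfonyl member, so there the two barriers are too close to rank.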